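Student: How high is the barrier of this step, and how far does that number differ from one level of theory to the next?

Tutor: Start with the drawing: `CC(=O)/[CH:6]=[N+:7](/C)[O-:4].C[C:3](C)=[CH:2]OC(F)(F)F>>CC(=O)[C@@H:6]1[N:7](C)[O:4][C:3](C)(C)[C@@H:2]1OC(F)(F)F`. On the left, C6 carries a hydrogen and an acetyl group and stands double-bonded to N7. N7 carries a methyl group and O4; it holds the positive formal charge, and O4 holds the negative one. In the other molecule, C2 carries a hydrogen and the trifluoromethoxy group, and C3, at the other end of the double bond, carries two methyl groups. Reading across to the right, C6-C2 forms and O4-C3 forms. C6-N7 drops to a single bond, and C2-C3 drops to a single bond. The product holds a five-membered ring of C6, N7, O4, C3 and C2, with the acetyl group still on C6, the trifluoromethoxy group on C2 and both methyl groups on C3.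

As drawn, from left to right, this step is a 1,3-dipolar cycloaddition of a nitrone to an alkene.

The saddle point and the minima on both sides were optimised at B3LYP-D3(BJ)/def2-SVP in gas phase. At that saddle point the reacting atoms form a ring of five atoms, and its shape is exo, with the acetyl carbonyl group s-trans to the reacting C6-N7 double bond. Every other level here is a single point on those structures. So three questions are open. What barrier does the geometry's own level give? What do the other two levels give for this one saddle point? And what is the shift at each of them?

A word on the energies: what follows is electronic energy at B3LYP-D3(BJ)/def2-SVP in the gas phase, with each barrier counted from the separated molecules, wherever nothing else is named. For the step, the calculation gives a barrier of 12.5 kcal/mol in electronic energy above the separated molecules at B3LYP-D3(BJ)/def2-SVP in the gas phase. The single point with the next level brings a barrier of 24.6 kcal/mol in electronic energy above the separated molecules at B3LYP/6-31G(d)//B3LYP-D3(BJ)/def2-SVP in the gas phase. The remaining single point brings a barrier of 12.1 kcal/mol in electronic energy above the separated molecules at PBE0-D3(BJ)/def2-SVP//B3LYP-D3(BJ)/def2-SVP in the gas phase.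

Now the reaction energies, in the same order of levels. The step comes with a -25.6 kcal/mol reaction energy in electronic energy between the separate, relaxed molecules of the two sides at B3LYP-D3(BJ)/def2-SVP in the gas phase. Next stands a -16.5 kcal/mol reaction energy in electronic energy between the separate, relaxed molecules of the two sides at B3LYP/6-31G(d)//B3LYP-D3(BJ)/def2-SVP in the gas phase. Then comes a -31.8 kcal/mol reaction energy in electronic energy between the separate, relaxed molecules of the two sides at PBE0-D3(BJ)/def2-SVP//B3LYP-D3(BJ)/def2-SVP in the gas phase.

What remains is the barrier at each other level, set against the geometry's own level. In electronic energy in the gas phase, the change from B3LYP-D3(BJ)/def2-SVP to B3LYP/6-31G(d)//B3LYP-D3(BJ)/def2-SVP raises the barrier, counted from the separated molecules, by 12.1 kcal/mol. For the remaining level, in electronic energy in the gas phase, the change from B3LYP-D3(BJ)/def2-SVP to PBE0-D3(BJ)/def2-SVP//B3LYP-D3(BJ)/def2-SVP moves the barrier, counted from the separated molecules, by 0.4 kcal/mol: the two values count as about the same.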